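Start with the groups around the reacting atoms in this reaction: `CNC(=O)[CH2:7][CH2:2][Se@:6](C)=[O:4]>>CNC(=O)[CH:7]=[CH2:2].C[Se:6][OH:4]`. As drawn, from left to right, this step is a selenoxide syn elimination. What sits on the reacting atoms of `CNC(=O)[CH2:7][CH2:2][Se@:6](C)=[O:4]`? Se6 carries a methyl group, the doubly bonded oxygen O4 and the methylene carbon C2. C2 is joined to C7, and C7 bears H7 and the carbonyl carbon of an amide whose nitrogen holds a methyl group. Which bonds change? H7 passes from C7 to O4: H7-C7 breaks and H7-O4 forms. C2-Se6 breaks as well, C7-C2 rises to a double bond, and Se6-O4 drops to a single bond. What comes out? You get the amide `[CH2:2]=[CH:7]C(=O)NC`, with its double bond between C7 and C2, and `C[Se:6][OH:4]`, in which Se6 bears the methyl group and O4, and O4 bears the former H7.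

The structures are the gas-phase ones throughout, and a solvent model is laid on them in single-point calculations; all barriers rest on electronic energies from B3LYP-D3(BJ)/def2-SVP; the zero of every barrier is the reactant at its lowest located minimum. For this step a barrier of 22.2 kcal/mol in a conductor-like polarizable continuum model of acetonitrile stands beside one of 22.5 kcal/mol in the SMD (solvation model based on density) continuum model of acetonitrile: a change of +0.3 kcal/mol. Taking the 148 counted steps of the class together, the same change of model shifts the barrier by -0.4 kcal/mol in the median, and by -0.7 kcal/mol to -0.1 kcal/mol in eight of ten; this step belongs to those counted and lies above that span. When a further step of the class is taken up, the barrier in the conductor-like model of acetonitrile less 0.4 kcal/mol serves as the estimate of the one in the SMD model of acetonitrile; the margin on that is 0.3 kcal/mol, the span's greatest distance from the median; the margin is as wide as the shift scatters in the class and says nothing of a model's accuracy; more than half of the median shift is margin here (0.3 kcal/mol of 0.4 kcal/mol): the direction carries to a further step, the size much less so. Carried out on this step, the rule gives 22.2 kcal/mol less 0.4 kcal/mol, that is 21.8 kcal/mol, while the SMD model of acetonitrile gives 22.5 kcal/mol, so that 0.7 kcal/mol lies between the two, outside the margin; the barrier in the conductor-like model of acetonitrile, left as it is, lies 0.3 kcal/mol from the value computed in the SMD model of acetonitrile: nearer than the rule's estimate. On the same geometries the more reliable ωB97M-V/def2-TZVP puts this step's gas-phase barrier 7.2 kcal/mol higher than B3LYP-D3(BJ)/def2-SVP does.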